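What the forecaster had in view was the pair of drawn structures, the list of bonds that change, and the method by which the step was to be treated; no energy, no length and no bond order lay before it. The reaction is `[H]/[N:9]=[CH:8]/C(O)C[CH:5]([OH:4])[CH2:7]O>>OC(C[CH:5]=[O:4])[CH:8]([NH2:9])[CH2:7]O`. The reactant `[H]/[N:9]=[CH:8]/C(O)C[CH:5]([OH:4])[CH2:7]O` carries an imine at one end of the chain and a carbinol carbon, C5, further along, with the hydroxymethyl carbon C7 attached to C5. In the product `[NH2:9][CH:8]([CH2:7]O)C(O)C[CH:5]=[O:4]` that hydroxymethyl carbon sits on C8, the nitrogen has become an amine, and C5 has become an aldehyde carbon. Read off the drawings, the bond C7-C8 forms and the bond N9-H4 forms, whereas C5-C7 breaks and O4-H4 breaks. The bond C5-O4 rises to a double bond, and C8-N9 drops to a single bond. The atoms H4, O4, C5, C7, C8 and N9 make up a ring of six at the transition state.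

The forecaster pictured the step as a cyclic group transfer in which a carbon fragment migrates where a hydrogen would usually do so. It reasoned that a carbon cannot bridge two centres as a hydrogen can, so that C7 would have to be partly bonded to both C5 and C8 at once. Both of these partial bonds were expected to be long and weak. The forecaster concluded that the transfer should cost more than the corresponding hydrogen transfer. The two remaining hydroxyl groups were thought to be spectators that would not alter the electronic situation.

For the hydrogen, the forecaster assumed that oxygen and nitrogen would be of like basicity at the saddle point. It expected H4 to be roughly midway between them and somewhat closer to O4. For the position of the saddle point, the forecaster argued that bond making and bond breaking at C7 should be balanced and that the energy released should be limited; the transition state should therefore lie in the middle of the path.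

The calculated geometry comes next, beginning with the hydrogen. In the reactant minimum the hydroxyl group has an O4-H4 distance of 0.98 Å at the reactant end of the path. At the saddle point the optimised structure shows an O4-H4 distance of 1.43 Å at the transition state. On this length, the forecast of 1.20 Å for O4-H4 was 0.23 Å too short. On the nitrogen side of the transfer the same structure has an N9-H4 distance of 1.11 Å, to be set beside an N9-H4 distance of 1.02 Å at the product end of the path. The blind forecast of 1.30 Å for N9-H4 at the transition state was 0.19 Å too long.

The carbon framework is described by a C5-C7 distance of 2.10 Å and a C7-C8 distance of 2.37 Å. The reference values for these two bonds are a C5-C7 distance of 1.54 Å at the reactant end of the path and a C7-C8 distance of 1.57 Å at the product end of the path. The saddle point is characterised by a single imaginary frequency of 695i cm-1, and within that mode O4-H4 makes up 58% of the stretching of the four forming and breaking bonds in the imaginary mode.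

A convention is needed for the electronic analysis: by bond order is meant the Wiberg bond order in the IAO basis, by charge the IAO charge. For the two bonds to hydrogen, O4-H4 has covered 71% of the way to its product bond order at the transition state, and N9-H4 has covered 69% of the way to its product bond order. For the two bonds at the migrating carbon, C5-C7 has covered 52% of the way to its product bond order, and C7-C8 has covered 31% of the way to its product bond order. By this measure bond breaking at C7 runs ahead of bond making, whereas the forecaster had expected the two to be balanced. The migrating carbon itself appears as C7 with a charge of -0.04 e at the reactant end of the path and as C7 with a charge of -0.17 e at the transition state. Over the whole set, on average the four forming and breaking bonds stand at 56% of their change in bond order. Regarding where the saddle point lies along the path, the blind forecast that the transition state would be central holds: the saddle point is central.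

The energies remain, and they too need a convention: unless something else is named, an energy here is an electronic energy at B3LYP-D3(BJ)/def2-SVP in the gas phase, and a barrier is counted from the minimum at the reactant end of the path. Across the step the computation yields a reaction energy in electronic energy between the minima at the two ends of the path at B3LYP-D3(BJ)/def2-SVP in the gas phase that comes to -1.4 kcal/mol. The climb to the saddle point comes out as a barrier in electronic energy above the minimum at the reactant end of the path at B3LYP-D3(BJ)/def2-SVP in the gas phase that comes to 60.9 kcal/mol. As to that height, the blind forecast of 38.0 kcal/mol for the barrier in electronic energy above the minimum at the reactant end of the path at B3LYP-D3(BJ)/def2-SVP in the gas phase was 22.9 kcal/mol too low. On the same geometries the more reliable ωB97M-V/def2-TZVP gives this step a barrier of 68.5 kcal/mol.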